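`CN(C)/[CH:1]=[CH:5]/[CH:8]=[CH2:7].N#C[C:9]#[CH:4]`

On seeing the two structures, the forecaster thought of a push and a pull across the pairing. The dimethylamino group on C1 should push electron density into the diene, and the cyano group on C9 should pull density out of the alkyne. The forecaster reasoned that the push should raise the filled frontier orbital of the diene and that the pull should lower the empty one of the alkyne.

The step as drawn is `CN(C)/[CH:1]=[CH:5]/[CH:8]=[CH2:7].N#C[C:9]#[CH:4]>>CN(C)[C@H:1]1[CH:5]=[CH:8][CH2:7][CH:4]=[C:9]1C#N`. As drawn, from left to right, this step is a Diels-Alder reaction with an alkyne as the dienophile. Partner A is `[CH2:7]=[CH:8]/[CH:5]=[CH:1]/N(C)C`, which bears C1, C5, C7 and C8, and partner B is `[CH:4]#[C:9]C#N`, which bears C4 and C9. In partner A the chain runs C1, C5, C8, C7, with the double bonds C5-C1 and C7-C8 at its two ends; C1 carries the dimethylamino group and C7 is a methylene end. In partner B, C9 carries the cyano group, C4 carries a hydrogen, and the two carbons are joined by a triple bond. Two bonds form, C7-C4 and C1-C9, and these close a six-membered ring of C1, C5, C8, C7, C4 and C9. C8-C5 rises to a double bond, C7-C8 drops to a single bond, C5-C1 drops to a single bond, and C4-C9 is a double bond in the product.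

The forecaster argued that this match of push and pull should make the barrier low. The same polarization should decide where the new bonds grow. The forecaster reasoned that the amino group would concentrate the nucleophilic character of the diene at its remote terminus, C7. The cyano group should leave C4 as the most electrophilic carbon of the alkyne. The forecaster expected C7-C4 to be well advanced at the transition state. C1-C9 should lag far behind it. The forecaster expected a large gap between the two forming distances. The forecaster reasoned that the step should be strongly exothermic as the ring forms. It reasoned that the polar match should bring the partners together with little geometric reorganization. The forecaster concluded that the transition state should come early, with the longer bond barely begun.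

Unless something else is named, an energy here is an electronic energy at ωB97M-V/def2-TZVP on geometries from B3LYP-D3(BJ)/def2-SVP in the gas phase and a barrier is counted from the separated molecules. For the whole step the calculation has a reaction energy of -60.6 kcal/mol at ωB97M-V/def2-TZVP//B3LYP-D3(BJ)/def2-SVP in the gas phase, in electronic energy, between the separate, relaxed molecules of the two sides. The frontier orbitals of the separate molecules come next, and the calculation sets the HOMO of partner A at -5.0 eV at B3LYP-D3(BJ)/def2-SVP against the LUMO of partner B at -1.7 eV at B3LYP-D3(BJ)/def2-SVP. The gap from the HOMO of partner A to the LUMO of partner B at B3LYP-D3(BJ)/def2-SVP, 3.2 eV, is smaller than the gap from the HOMO of partner B to the LUMO of partner A at B3LYP-D3(BJ)/def2-SVP, 8.4 eV.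

The energy of the climb splits into the cost of deforming each molecule and the attraction between the deformed pair. The 12.1 kcal/mol of electronic energy to distort partner A, the 8.7 kcal/mol of electronic energy to distort partner B and the electronic interaction energy of -18.4 kcal/mol between them add up to the barrier of 2.4 kcal/mol in electronic energy above the separated molecules at B3LYP-D3(BJ)/def2-SVP in the gas phase. For the barrier itself the calculation arrives at an 11.2 kcal/mol barrier at ωB97M-V/def2-TZVP//B3LYP-D3(BJ)/def2-SVP in the gas phase, in electronic energy, above the separated molecules. The blind forecast of 13.0 kcal/mol for the barrier in electronic energy above the separated molecules at ωB97M-V/def2-TZVP//B3LYP-D3(BJ)/def2-SVP in the gas phase lies 1.8 kcal/mol over the calculated value and counts as a hit.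

The geometry of the saddle point is the next question. One forming bond stands at C7-C4 at 2.08 Å at the transition state. The forecast of 2.10 Å for C7-C4 is 0.02 Å longer than the calculated value and counts as a hit. In the optimised structure the other forming bond is C1-C9 at 2.94 Å. The forecast of 2.72 Å for C1-C9 is 0.22 Å shorter than the calculated value. The finished ring then carries C7-C4 at 1.49 Å at the product end of the path and C1-C9 at 1.53 Å.

Charges are IAO charges and bond orders are Wiberg bond orders in the IAO basis, at B3LYP-D3(BJ)/def2-SVP. Charge moves between the molecules on the way to the saddle point: partner A has given up 0.29 e of charge at the transition state, and partner B has taken up 0.29 e of charge at the transition state. The forming bonds there have C7-C4 with a bond order of 0.40 at the transition state and C1-C9 with a bond order of 0.07. The old bonds of the diene stand at C8-C5 with a bond order of 1.36, C7-C8 with a bond order of 1.46 and C5-C1 with a bond order of 1.43, and the link of the alkyne shows C4-C9 with a bond order of 2.36. C7-C4 has made 37% of its change in bond order, and C1-C9 has made 7% of its change in bond order. The two forming bonds have made 22% of their change in bond order on average. The blind forecast that the transition state would be early holds: this is an early transition state.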